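Everything needed to frame this case stands in the drawing: `O=C[C:7](=[CH2:3])[CH2:2][N:1]=[N+:4]=[N-:5]>>O=C[C:7]([CH2:3][N:5]=[N+:4]=[N-:1])=[CH2:2]`. On the left, an azide group sits on the methylene carbon C2 through N1. C2 is bonded to C7, and C7 is joined by a double bond to the terminal methylene carbon C3. C7, the atom between the two methylene ends, also carries the aldehyde group, whose carbon is bonded to neither end. Reading across the arrow, the terminal nitrogen N5 of the azide group meets C3: N5-C3 forms and N1-C2 breaks. C2-C7 rises to a double bond, and C7-C3 drops to a single bond.

The step drawn here, read from left to right, is a [3,3]-sigmatropic shift of an allylic azide (Winstein rearrangement). The molecules on the two sides of this step are the same, though atoms have changed places: the step is degenerate.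

What, then, does it cost to reach the saddle point between these two structures? Is "the barrier" one number, or does it depend on where the count begins? And how far does it move when the same geometries are taken to other levels of theory? An answer needs a convention. Energies are given in electronic energy at ωB97M-V/def2-TZVP//B3LYP-D3(BJ)/def2-SVP in the gas phase and a barrier is counted from the reactant at its lowest located minimum, unless something else is named. For this saddle point the calculation gives a barrier that comes to 28.8 kcal/mol in electronic energy above the reactant at its lowest located minimum at ωB97M-V/def2-TZVP//B3LYP-D3(BJ)/def2-SVP in the gas phase.

The count can begin elsewhere. The minimum that the path itself reaches on the reactant side is a starting point of its own. From it the calculation reports a barrier that comes to 27.5 kcal/mol in electronic energy above the minimum at the reactant end of the path at ωB97M-V/def2-TZVP//B3LYP-D3(BJ)/def2-SVP in the gas phase.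

The level of theory is the other choice that this case lets us examine. One set of structures, the saddle point and the minima on both sides as optimised at B3LYP-D3(BJ)/def2-SVP, gives a barrier in electronic energy above the reactant at its lowest located minimum in the gas phase of 27.6 kcal/mol at B3LYP-D3(BJ)/def2-SVP, 29.7 kcal/mol at M06-2X/def2-TZVP, 27.6 kcal/mol at PBE0-D3(BJ)/def2-TZVP and 28.8 kcal/mol at ωB97M-V/def2-TZVP. Two shifts can be read against the level of the geometries. In the first case, from B3LYP-D3(BJ)/def2-SVP to M06-2X/def2-TZVP//B3LYP-D3(BJ)/def2-SVP the barrier, counted from the reactant at its lowest located minimum, rises by 2.1 kcal/mol; both barriers are in electronic energy in the gas phase. In the second case, from B3LYP-D3(BJ)/def2-SVP to PBE0-D3(BJ)/def2-TZVP//B3LYP-D3(BJ)/def2-SVP the barrier, counted from the reactant at its lowest located minimum, moves by 0.0 kcal/mol: the two values count as about the same; both barriers are in electronic energy in the gas phase.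

Where does the step lead? The step has a reaction energy that comes to 1.7 kcal/mol in electronic energy between the minima at the two ends of the path at ωB97M-V/def2-TZVP//B3LYP-D3(BJ)/def2-SVP in the gas phase. It also has a reaction energy that comes to 1.8 kcal/mol in electronic energy between the minima at the two ends of the path at B3LYP-D3(BJ)/def2-SVP in the gas phase.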